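`COC(=O)c1cccc([C:1]#[N+:3][S-:9])c1.CO[CH:8]=[CH2:4]`

How high is the barrier of this step, in which kind of energy, and counted from where?

C1 carries a benzene ring with an ester group and is triple-bonded to N3, which bears a formal positive charge and is joined to S9, which bears a formal negative charge. In the other partner, C8 carries a methoxy group and C4 is a methylene end. The reaction as drawn is `COC(=O)c1cccc([C:1]#[N+:3][S-:9])c1.CO[CH:8]=[CH2:4]>>COC(=O)c1cccc([C:1]2=[N:3][S:9][CH2:4][C@@H:8]2OC)c1`. As drawn, from left to right, this step is a 1,3-dipolar cycloaddition of a nitrile sulfide to an alkene. Two bonds form, C1-C8 and S9-C4, while C1-N3 drops to a double bond and C8-C4 drops to a single bond. The product holds a five-membered ring.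

Three questions are open. How high does the saddle point stand above the two partners? How far does that height move from one kind of energy to the next? What happens to it when the count starts from another point?

Energies are given in electronic energy at ωB97M-V/def2-TZVP//B3LYP-D3(BJ)/def2-SVP in the gas phase, unless something else is named, and a barrier is counted from the separated molecules. On this convention the step carries a 12.9 kcal/mol barrier in electronic energy above the separated molecules at ωB97M-V/def2-TZVP//B3LYP-D3(BJ)/def2-SVP in the gas phase.

Zero-point energy is the vibrational energy that every molecule keeps even at absolute zero. With that term included, the step has a 13.6 kcal/mol barrier in electronic energy with zero-point energy above the separated molecules at ωB97M-V/def2-TZVP//B3LYP-D3(BJ)/def2-SVP in the gas phase. The step next shows a 13.2 kcal/mol barrier in enthalpy above the separated molecules at ωB97M-V/def2-TZVP//B3LYP-D3(BJ)/def2-SVP in the gas phase. Then comes a 26.4 kcal/mol barrier in free energy (harmonic, 1 atm) above the separated molecules at ωB97M-V/def2-TZVP//B3LYP-D3(BJ)/def2-SVP in the gas phase. In the calculation, going from electronic energy to free energy (harmonic, 1 atm) at B3LYP-D3(BJ)/def2-SVP in the gas phase raises the barrier, counted from the separated molecules, by 13.5 kcal/mol. The treatment of low modes is the next thing to vary, and the step then shows a 27.1 kcal/mol barrier in free energy (low modes after Grimme, 1 atm) above the separated molecules at ωB97M-V/def2-TZVP//B3LYP-D3(BJ)/def2-SVP in the gas phase. The standard state is the last thing to vary, and here the step has a 24.5 kcal/mol barrier in free energy (harmonic, 1 M) above the separated molecules at ωB97M-V/def2-TZVP//B3LYP-D3(BJ)/def2-SVP in the gas phase and a 25.2 kcal/mol barrier in free energy (low modes after Grimme, 1 M) above the separated molecules at ωB97M-V/def2-TZVP//B3LYP-D3(BJ)/def2-SVP in the gas phase.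

From where is the count taken? The two partners also form a complex, and with that complex as the zero the step has a 19.4 kcal/mol barrier in electronic energy above the complex of the two partners at ωB97M-V/def2-TZVP//B3LYP-D3(BJ)/def2-SVP in the gas phase. The same zero gives a 20.9 kcal/mol barrier in free energy (low modes after Grimme, 1 M) above the complex of the two partners at ωB97M-V/def2-TZVP//B3LYP-D3(BJ)/def2-SVP in the gas phase. How far apart do the two zeros lie? Counted from the complex of the two partners the barrier in electronic energy at B3LYP-D3(BJ)/def2-SVP in the gas phase is 8.7 kcal/mol higher than counted from the separated molecules. One caution: in a basis of this size each partner borrows the other's basis functions once the two are close, which lowers the complex and the transition state by a few kcal/mol against the separated molecules (basis-set superposition).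

Where does the step lead? The path has a -41.5 kcal/mol reaction energy in electronic energy between the minima at the two ends of the path at ωB97M-V/def2-TZVP//B3LYP-D3(BJ)/def2-SVP in the gas phase. It also has a -31.5 kcal/mol reaction energy in electronic energy between the minima at the two ends of the path at B3LYP-D3(BJ)/def2-SVP in the gas phase.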